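The bonds to be broken and remade stand in the reaction as drawn, `COc1ccccc1[C:9]1=[CH:5][CH2:4][S:2](=O)(=O)[CH2:7]1>>COc1ccccc1[C:9]([CH:5]=[CH2:4])=[CH2:7].O=[S:2]=O`: C4-S2 breaks, C7-S2 breaks, C4-C5 rises to a double bond, C9-C7 rises to a double bond, and C5-C9 drops to a single bond. The reactant `COc1ccccc1[C:9]1=[CH:5][CH2:4][S:2](=O)(=O)[CH2:7]1` is a five-membered ring of the atoms C9, C5, C4, S2 and C7, and its one ring double bond joins C9 and C5. The products are the diene `C=CC(=C)c1ccccc1OC` and the small molecule `O=S=O`, which is sulfur dioxide. The step drawn here, read from left to right, is a cheletropic loss of sulfur dioxide from a 3-sulfolene to a diene.

In the reactant, S2 is the one ring atom that is not carbon. It is bonded to four atoms: the ring carbons C4 and C7 and two oxygens, each joined to it by a double bond. Both oxygens stay on S2 in the step, and S2 departs with these two oxygens and with no carbon attached. C4 and C7 are both methylene carbons, each carrying two hydrogens, but their neighbours differ. C4 is bonded to C5, which carries one hydrogen. C7 is bonded to C9, which carries a benzene ring. The bond from C9 to that benzene ring stays in place from reactant to product. On the benzene ring, a methoxy group stands on the carbon next to the one bonded to C9, and the other four ring positions carry hydrogen. The two sulfur-carbon bonds that break therefore lead to two different ends of the same carbon chain. In the product, C7, C9, C5 and C4 stay linked in that order and make up the diene. C7 and C4 are its two methylene ends, C9-C7 and C4-C5 are its double bonds, and C5-C9 is the single bond between them. The aryl group now sits on the inner diene carbon C9, and C5, the other inner carbon, keeps its one hydrogen.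

At B3LYP-D3(BJ)/def2-SVP in the gas phase: electronic energies, counted from the minimum at the reactant end of the path; a bond's progress is the share made of its change in Wiberg bond order between the path's two ends. 19.4 kcal/mol is the barrier, 0.0 kcal/mol the reaction energy. The saddle point has C4-S2 at 2.48 Å (bond order 0.27) and C7-S2 at 2.14 Å (bond order 0.45). The 408 steps of its class, computed alike, have a median of 54% for how far the two breaking bonds have come at the saddle point, and eight of ten lie between 50% and 58%; here it is 53% on the mean: this step lies inside that span. Halved at the median of their reaction energies, +1.1 kcal/mol, these steps show a median of 54% at the saddle points of the half with the lower reaction energies and of 55% in the other half: within a point of each other: in this class the two halves do not part; this step is of the half with the lower reaction energies. Its class beside two others computed alike, in the order of their median reaction energies; each gives that median and the median of how far the bonds have come at the saddle points: a diimide reduction of an alkyne, 67 steps: -89.5 kcal/mol, 15%; a Wolff rearrangement, 90 steps: -23.2 kcal/mol, 40%; this step's class, 408 steps: +1.1 kcal/mol, 54%. A next step of this step's class has 4 points to allow for around the class's median: eight of ten or more of its steps keep within that. Oxidised sulfur needs a larger basis than def2-SVP. This step's barrier is better taken from ωB97M-V/def2-TZVP, which on the same geometries gives 34.7 kcal/mol. For steps of this kind ωB97M-V/def2-TZVP puts the reaction energy about 13 kcal/mol higher than B3LYP-D3(BJ)/def2-SVP does, which would make it about +13 kcal/mol for this step. At ωB97M-V/def2-TZVP the median reaction energy for this step's class would be about +14 kcal/mol in place of +1.1 kcal/mol. At ωB97M-V/def2-TZVP the median reaction energy for the Wolff rearrangement would be about -33 kcal/mol in place of -23.2 kcal/mol.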